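To the forecaster, the bridge of two carbons should catch the eye before anything else. The reaction as drawn is `COC(=O)[C:9]1=[C:3](c2ccoc2)[C@H:5]2O[C@@H:6]1[CH:8]=[CH:7]2>>COC(=O)[c:9]1[c:3](-c2ccoc2)[cH:5]o[cH:6]1.[CH:7]#[CH:8]`. As drawn, from left to right, this step is a retro-Diels-Alder loss of an alkyne from a 7-oxanorbornadiene to a furan.

What can be read off the drawing alone? C5 and C6 are the bridgeheads, and the oxygen links them. C3 and C9 form one bridge between them, joined by a double bond, and C7 and C8 form the other, also joined by a double bond. C3 carries the furyl group and C9 carries the ester group. The bonds that break are C5-C7 and C6-C8. The product side keeps the oxygen, C5, C6, C3 and C9 in a furan ring, and C7 and C8 leave as the alkyne `C#C`.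

What would someone expect who has only these drawings? The forecaster reasoned that the new furan ring would supply the driving force. It reasoned that the alkyne would be a poor leaving fragment and that this would hold the barrier up. The ester and the furyl group should each stabilise the product and lower the barrier against that of the bare bicycle. The forecaster expected the ester group on C9 to withdraw density and to carry C6-C8 somewhat further in its cleavage. The furyl group on C3 should do little to loosen C5-C7. Both bonds should stretch to a similar length, with the ester-side bond a little longer. The forecaster judged that bond breaking would be well progressed and that delocalisation in the ring would still be incomplete. With only a moderate release of energy expected, the transition state should sit in the centre between reactant and products.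

What has to be known at the outset is whether such a crossing exists at all. The saddle point on this path carries a single imaginary frequency of 558i cm-1. The path has a single stage. Which motion does that mode carry? Of the stretching of the two breaking bonds in the imaginary mode, C5-C7 makes up 46%, and of the stretching of the two breaking bonds in the imaginary mode, C6-C8 makes up 54%.

Next come the lengths, one bond at a time. How far does the bond on the furyl side stretch? The calculation begins with C5-C7 measuring 1.55 Å at the reactant end of the path and arrives at C5-C7 measuring 2.21 Å at the transition state. The forecast of 2.20 Å for C5-C7 came out 0.01 Å too short, which counts as a hit. And the bond on the ester side? The optimised structures have C6-C8 measuring 1.55 Å at the reactant end of the path and C6-C8 measuring 2.12 Å at the transition state. The forecast of 2.27 Å for C6-C8 came out 0.15 Å too long, which counts as a hit. Set beside each other, C5-C7 at the transition state, 2.21 Å, is longer than C6-C8, 2.12 Å. The forecast that the ester-side bond would be the longer of the two does not hold.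

How much does it cost to reach that geometry? An energy needs its convention stated before it means anything. The level is ωB97M-V/def2-TZVP//B3LYP-D3(BJ)/def2-SVP in the gas phase and the energies are given in electronic energy, unless something else is named; a barrier is counted from the reactant at its lowest located minimum. Does the height depend on the functional chosen? With the saddle point and the minima on both sides kept as optimised at B3LYP-D3(BJ)/def2-SVP, the barrier in electronic energy above the reactant at its lowest located minimum in the gas phase comes to 39.4 kcal/mol at B3LYP-D3(BJ)/def2-SVP, 43.1 kcal/mol at M06-2X/6-31G(d), 45.1 kcal/mol at PBE0-D3(BJ)/def2-SVP, 45.0 kcal/mol at ωB97X-D/6-311+G(d,p) and 43.5 kcal/mol at ωB97M-V/def2-TZVP. The blind forecast of 38.0 kcal/mol for the barrier in electronic energy above the reactant at its lowest located minimum at ωB97M-V/def2-TZVP//B3LYP-D3(BJ)/def2-SVP in the gas phase came out 5.5 kcal/mol too low.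

Does a continuum around the molecule change that height? Going from the gas phase to a conductor-like polarizable continuum model of acetonitrile at B3LYP-D3(BJ)/def2-SVP, in electronic energy, moves the barrier, counted from the reactant at its lowest located minimum, by 0.0 kcal/mol, which counts as about the same. Going from the gas phase to the SMD (solvation model based on density) continuum model of toluene at B3LYP-D3(BJ)/def2-SVP, in electronic energy, raises the barrier, counted from the reactant at its lowest located minimum, by 1.5 kcal/mol. And what separates the two ends of the step? Between the two sides the calculation places a reaction energy in electronic energy between the separate, relaxed molecules of the two sides at ωB97M-V/def2-TZVP//B3LYP-D3(BJ)/def2-SVP in the gas phase that comes to 20.2 kcal/mol. The forecast of a moderate release of energy does not hold at this level: the step is uphill in electronic energy.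

The remaining question is where the saddle point stands between reactant and products, and answering it takes the bonds themselves. The charges are IAO charges and the bond orders are of Wiberg's kind, in the IAO basis, at B3LYP-D3(BJ)/def2-SVP. For the two breaking bonds, the bond order of C5-C7 at the transition state, 0.36, and that of C6-C8, 0.40, are about the same. The ring that becomes the furan shows a C5-C3 bond order of 1.29 at the transition state, a C9-C6 bond order of 1.26 and a C3-C9 bond order of 1.38. The departing pair stands at a C8-C7 bond order of 2.50. And the charges on that pair? The calculation has C7 with a charge of -0.16 e at the reactant end of the path and C7 with a charge of -0.21 e at the transition state. Its partner shows C8 with a charge of -0.15 e at the reactant end of the path and C8 with a charge of -0.21 e at the transition state.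

How far along are the two breaking bonds? C5-C7 has covered 63% of the way to its product bond order, and C6-C8 has covered 59% of the way to its product bond order. The calculation assigns a synchronicity of 0.97 at the transition state, and at the transition state, C5-C7 and C6-C8 are about equally far along. The two breaking bonds have made 61% of their change in bond order on average at the transition state. The blind forecast that the transition state would be central does not hold: this is a late transition state.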